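What happens, bond by bond, at the labelled atoms of the reaction `C[C:8]1=[C:9](c2cccc(Cl)c2)[CH2:6][S:4](=O)(=O)[CH2:2]1>>C[C:8]([C:9](c1cccc(Cl)c1)=[CH2:6])=[CH2:2].O=[S:4]=O`?

The step drawn here, read from left to right, is a cheletropic loss of sulfur dioxide from a 3-sulfolene to a diene.

Two bonds have to break, C6-S4 and C2-S4, and both belong to the one sulfur atom. Nothing joins two atoms that are apart in the reactant; what has to be made is double-bond order between neighbours. C6-C9 rises to a double bond. C8-C2 rises to a double bond. C9-C8 drops to a single bond.

The reactant `C[C:8]1=[C:9](c2cccc(Cl)c2)[CH2:6][S:4](=O)(=O)[CH2:2]1` is a single five-membered ring, and reading round it gives S4, C2, C8, C9 and C6, with C6 bonded back to S4. S4 is the ring's only heteroatom and bears two oxygens, each drawn with a double bond, and these two oxygens stay on it through the step. C2 and C6 are the two methylene carbons, each with two hydrogens, and each stands between the sulfur and one carbon of the double bond: C2 next to C8, C6 next to C9. The ring's one double bond is the bond between C8 and C9.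

The two carbons of that double bond bear the substituents. C8 carries a methyl group. C9 carries a phenyl ring with a chlorine in the meta position. The two ends of the reacting ring therefore differ: the methylene carbon C2 has the methyl-bearing carbon as its neighbour, and the methylene carbon C6 has the aryl-bearing carbon. No bond to the methyl group or to the aryl ring stands among the bonds that change.

What is new is an open chain, the diene `C=C(C)C(=C)c1cccc(Cl)c1`, whose two carbon-carbon double bonds end in methylene groups, and beside it sulfur dioxide `O=[S:4]=O`, with S4 now bearing its two oxygens alone.

B3LYP-D3(BJ)/def2-SVP for energies, geometries and harmonic frequencies alike, an ideal gas at 298.15 K and 1 atm; in this class one molecule passes through the saddle point, and barriers count from the reactant at its lowest located minimum.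

The Gibbs free energy of activation is the electronic barrier plus the changes in zero-point energy and thermal enthalpy, plus the entropy term, which is minus the temperature times the change in entropy.

A correction of -2.9 kcal/mol leads from 20.5 kcal/mol in electronic energy to 17.6 kcal/mol in free energy.

One molecule keeps its translation and nearly all its rotation: the entropy term alone comes to -1.2 kcal/mol.

Over 488 counted reactions of the class: a median of -2.6 kcal/mol, -3.3 kcal/mol to -1.8 kcal/mol for four in five; here it lies inside that range.

Taking 2.6 kcal/mol off the electronic barrier of each of these reactions gave the one in free energy to within 0.8 kcal/mol in at least four cases in five: the margin to keep.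

What the median correction gives here, 17.9 kcal/mol, misses the computed 17.6 kcal/mol by 0.3 kcal/mol: inside the margin. This step's electronic barrier is better taken from ωB97M-V/def2-TZVP, which on the same geometries gives 35.1 kcal/mol.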